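For the step `N[C:9](=[CH2:5])[CH:1](N)[OH:2]>>N/[C:9]([CH2:5][OH:2])=[CH:1]\N`, in which amino groups sit on C9 and on C1 and a hydroxyl group sits on C1, what barrier does the calculation give, and where does the step stand among its like? In this step, as in every member of its class, a carbon-oxygen bond forms, a carbon-oxygen bond breaks, a carbon-carbon single bond becomes a double bond and a carbon-carbon double bond becomes a single bond; the members are steps that start from one molecule, all from two public data sets and recomputed here. Of a structure only the changing bonds, and which of them have an atom in common, decide on membership; 10 non-hydrogen atoms is the largest member's size.

The reactant is one open chain of three carbons, with C1 and C5 at its two ends and C9 in the middle. C1 is a saturated carbon: it carries the hydroxyl oxygen O2, an amino group and one hydrogen, and it is joined to C9 by a single bond. C9 carries the second amino group and is joined by a double bond to C5, a methylene end that bears two hydrogens and no other group. The molecule has no formal charge. In the step the hydroxyl group passes from one end of the chain to the other: C1-O2 breaks and C5-O2 forms. C5-C9 drops to a single bond, and C9-C1 rises to a double bond. At the saddle point the reacting atoms C1, C9, C5 and O2 form a ring of four atoms. New in the product are a hydroxymethyl group on C9, built from C5 and O2, and the double bond between C9 and C1, which leaves C1 with its amino group and one hydrogen.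

The geometries come from B3LYP-D3(BJ)/def2-SVP; the barriers, electronic energies in the gas phase, count from the minimum at the reactant end of the path. Between B3LYP-D3(BJ)/def2-SVP and ωB97M-V/def2-TZVP this step's barrier moves by -0.8 kcal/mol: from 62.9 kcal/mol to 62.1 kcal/mol. The 302 steps of its class computed alike show +0.7 kcal/mol in the median for that change, eight of ten between -1.5 kcal/mol and +4.4 kcal/mol: this step lies inside that span. The class's median move, +0.7 kcal/mol, is smaller than the allowance, so it is the allowance that counts; the barrier at ωB97M-V/def2-TZVP of a next step computed alike is estimated by its barrier at B3LYP-D3(BJ)/def2-SVP with the class's median added, give or take 3.7 kcal/mol: in the class itself that held for eight of ten or more of the steps. With nothing added this step's barriers at B3LYP-D3(BJ)/def2-SVP and at ωB97M-V/def2-TZVP lie 0.8 kcal/mol apart; the class's median added gives a sum of 63.6 kcal/mol, 1.5 kcal/mol away: within the allowance; for this one step adding the median widens the miss. This step is one of the 302 steps counted.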